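In `COC(=O)C[N+:9](=[CH2:6])[O-:7].C/[CH:5]=[CH:4]/CO>>COC(=O)C[N:9]1[CH2:6][C@@H:4](CO)[C@H:5](C)[O:7]1`, N9 of the left-hand partner bears the methylene carbon C6, the oxygen O7 and an arm that ends in a methyl ester. In the second partner a trans double bond joins C5, which carries a methyl group, to C4, which carries a hydroxymethyl group. The drawing joins C6 to C4 and O7 to C5, so the new bonds C6-C4 and O7-C5 form, while C6-N9 and C4-C5 each drop to a single bond. The product holds a five-membered ring.

The step drawn here, read from left to right, is a 1,3-dipolar cycloaddition of a nitrone to an alkene.

The forecaster reasoned that both forming bonds would land on substituted carbons. It reasoned that this would raise the barrier over that of a simpler alkene. The forecaster expected a clear release of energy, with a carbon-carbon pi bond and the nitrone's carbon-nitrogen pi character traded for two new sigma bonds. It reasoned that the new five-membered ring and the adjacent methyl and hydroxymethyl groups would temper that gain.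

The level is ωB97M-V/def2-TZVP//B3LYP-D3(BJ)/def2-SVP in the gas phase, the energies are given in electronic energy and a barrier is counted from the separated molecules, unless something else is named. The path computed for this step runs through the endo saddle point. For the climb to the saddle point, the calculation gives a barrier that comes to 13.5 kcal/mol above the separated molecules, in electronic energy at ωB97M-V/def2-TZVP//B3LYP-D3(BJ)/def2-SVP in the gas phase. The blind forecast of 16.0 kcal/mol for the barrier in electronic energy above the separated molecules at ωB97M-V/def2-TZVP//B3LYP-D3(BJ)/def2-SVP in the gas phase was 2.5 kcal/mol too high.

The first correction, zero-point energy, yields a barrier that comes to 14.9 kcal/mol above the separated molecules, in electronic energy with zero-point energy at ωB97M-V/def2-TZVP//B3LYP-D3(BJ)/def2-SVP in the gas phase. Enthalpy comes next, with a barrier that comes to 14.3 kcal/mol above the separated molecules, in enthalpy at ωB97M-V/def2-TZVP//B3LYP-D3(BJ)/def2-SVP in the gas phase. Free energy then brings a barrier that comes to 27.6 kcal/mol above the separated molecules, in free energy (harmonic, 1 atm) at ωB97M-V/def2-TZVP//B3LYP-D3(BJ)/def2-SVP in the gas phase. The treatment of low modes after Grimme gives each vibration an entropy between that of a harmonic oscillator and that of a free rotor, closer to the rotor the softer the vibration, while zero-point energy and enthalpy stay harmonic. Applied to this saddle point, it yields a barrier that comes to 28.5 kcal/mol above the separated molecules, in free energy (low modes after Grimme, 1 atm) at ωB97M-V/def2-TZVP//B3LYP-D3(BJ)/def2-SVP in the gas phase. The other standard state, taken with the harmonic treatment, gives a barrier that comes to 25.7 kcal/mol above the separated molecules, in free energy (harmonic, 1 M) at ωB97M-V/def2-TZVP//B3LYP-D3(BJ)/def2-SVP in the gas phase. Taken with the low modes after Grimme, it gives a barrier that comes to 26.6 kcal/mol above the separated molecules, in free energy (low modes after Grimme, 1 M) at ωB97M-V/def2-TZVP//B3LYP-D3(BJ)/def2-SVP in the gas phase.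

The count can also begin at the complex that the two partners form. From this zero the step has a barrier that comes to 21.4 kcal/mol above the complex of the two partners, in electronic energy at ωB97M-V/def2-TZVP//B3LYP-D3(BJ)/def2-SVP in the gas phase. In free energy the same step has a barrier that comes to 24.3 kcal/mol above the complex of the two partners, in free energy (harmonic, 1 atm) at ωB97M-V/def2-TZVP//B3LYP-D3(BJ)/def2-SVP in the gas phase. Counted from the complex of the two partners the barrier in electronic energy at B3LYP-D3(BJ)/def2-SVP in the gas phase is 12.7 kcal/mol higher than counted from the separated molecules. Keep basis-set superposition in mind: with a double-zeta basis, partners that sit close use each other's basis functions, so the complex and the saddle point both come out a few kcal/mol too low relative to the separated molecules.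

The path leads on to the product. The path shows a reaction energy that comes to -28.7 kcal/mol between the minima at the two ends of the path, in electronic energy at ωB97M-V/def2-TZVP//B3LYP-D3(BJ)/def2-SVP in the gas phase. The same path shows a reaction energy that comes to -21.0 kcal/mol between the minima at the two ends of the path, in electronic energy at B3LYP-D3(BJ)/def2-SVP in the gas phase. The two sides show a reaction energy that comes to -40.8 kcal/mol between the separate, relaxed molecules of the two sides, in electronic energy at ωB97M-V/def2-TZVP//B3LYP-D3(BJ)/def2-SVP in the gas phase. The blind forecast of -26.0 kcal/mol for the reaction energy in electronic energy between the separate, relaxed molecules of the two sides at ωB97M-V/def2-TZVP//B3LYP-D3(BJ)/def2-SVP in the gas phase was 14.8 kcal/mol too high.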